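Study notes, reading the groups off the drawing first: `[CH:8]#[N+:6][CH2-:5].CS(=O)(=O)[C:7](C)=[CH2:4]>>CS(=O)(=O)[C@:7]1(C)[CH2:5][N:6]=[CH:8][CH2:4]1`. C7 carries a methyl group and a methylsulfonyl group, and its double-bond partner C4 is a methylene end with only hydrogens on it.

As drawn, from left to right, this step is a 1,3-dipolar cycloaddition of a nitrile ylide to an alkene.

The ylide `[CH:8]#[N+:6][CH2-:5]` is a chain of three heavy atoms: C8 carries one hydrogen and is triple-bonded to N6, N6 has the formal plus charge, and C5, singly bonded to N6, is a methylene carbon with the formal minus charge. The alkene is `CS(=O)(=O)[C:7](C)=[CH2:4]`. The product `C[C@:7]1(S(C)(=O)=O)[CH2:4][CH:8]=[N:6][CH2:5]1` is a neutral five-membered ring with one nitrogen in it. Two bonds are new on the product side: C8-C4 forms at one end of the ylide, and C5-C7 forms at the other. C4-C7 drops to a single bond. The carbon-nitrogen triple bond of the ylide stands as a double bond in the ring, and both formal charges are gone. The drawing marks no bond as broken outright. In the ring, C8 is the carbon of that double bond and keeps its one hydrogen, while C4 and C5 are methylene carbons. C7 ends up bonded to four different groups and is drawn with one defined configuration.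

Reaction energies are differences between the separate, relaxed molecules of the two sides; all energies are electronic energies in the gas phase; the geometries come from B3LYP-D3(BJ)/def2-SVP and stay the same at both levels. The reaction energy of this step is -74.3 kcal/mol at B3LYP-D3(BJ)/def2-SVP, -78.4 kcal/mol at ωB97M-V/def2-TZVP: a shift of -4.1 kcal/mol. In this class, with 262 steps counted, the shift has its median at -6.6 kcal/mol; -7.9 kcal/mol to -5.8 kcal/mol holds eight of ten; among those counted, this step lies over that span. Given a further step of the class, the class's rule gives its reaction energy at ωB97M-V/def2-TZVP as the one at B3LYP-D3(BJ)/def2-SVP less 6.6 kcal/mol, with a margin of 1.3 kcal/mol, that span's farthest reach from its median; such a margin covers the move from one level to the other and says nothing of the error left at the second. On this step: -74.3 kcal/mol less 6.6 kcal/mol gives -80.9 kcal/mol, against -78.4 kcal/mol at ωB97M-V/def2-TZVP; the difference, 2.5 kcal/mol, is outside the margin.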